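`Fc1cccc([C:4]([CH:10]=[C:7]=[O:3])=[O:8])c1.CO[C:2]#[CH:6]>>CO[c:2]1[o:8][c:4](-c2cccc(F)c2)[cH:10][c:7](=[O:3])[cH:6]1`

`Fc1c(F)c(F)c([C:4]([CH:10]=[C:7]=[O:3])=[O:8])c(F)c1F.CO[C:2]#[CH:6]>>CO[c:2]1[o:8][c:4](-c2c(F)c(F)c(F)c(F)c2F)[cH:10][c:7](=[O:3])[cH:6]1`

Read from left to right, both reactions drawn here are of one class: each is a [4+2] cycloaddition of an alpha-oxoketene with an alkyne to a 4H-pyran-4-one.

The single change between the two structures is the aryl group on C4: the 3-fluorophenyl member carries a phenyl ring with one fluorine at its meta position, the pentafluorophenyl member a phenyl ring with fluorine on all five free ring carbons. Everything else in the drawings is shared, and one account of the atoms serves for both members. One reactant of each member is an alpha-oxoketene: C4 bears the aryl group and the ketone oxygen O8, and it is joined through C10, which bears a hydrogen, to the ketene carbon C7, which carries O3. The other reactant, the same in both members, is methoxyacetylene, with the methoxy group on C2 and a hydrogen on the terminal carbon C6. Two bonds form: O8-C2 and C7-C6. No bond breaks. The O8-C4 bond drops to a single bond, the C10-C7 bond drops to a single bond, C4-C10 rises to a double bond, and the C2-C6 triple bond becomes a double bond. Each product is a six-membered ring with one ring oxygen. The ring runs O8, C2, C6, C7, C10, C4, with O3 as the ketone oxygen on C7 and the methoxy group on C2. The varied group sits on C4, an atom that forms neither new bond, directly next to O8, one end of the O8-C2 bond. The fluorines stand further off, on the aryl ring.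

Gaps of 1.0 kcal/mol or less are left uncalled; each structure is the one optimised at B3LYP-D3(BJ)/def2-SVP, whatever the level of its energy; the two barriers have one kind of zero: the separated molecules; the numbers compared are electronic energies in the gas phase.

At M06-2X/def2-TZVP the calculation gives 9.2 kcal/mol for the 3-fluorophenyl member and 8.1 kcal/mol for the pentafluorophenyl member; the gap is 1.1 kcal/mol, and the lower barrier is the pentafluorophenyl member's.

For the 3-fluorophenyl member the barrier at ωB97M-V/def2-TZVP is 9.2 kcal/mol, for the pentafluorophenyl member it is 7.7 kcal/mol; the pentafluorophenyl member's is the lower by 1.5 kcal/mol.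

From M06-2X/def2-TZVP to ωB97M-V/def2-TZVP the 3-fluorophenyl member's barrier moves by 0.0 kcal/mol and the pentafluorophenyl member's by -0.4 kcal/mol; the gap between the two, counted as the pentafluorophenyl member's barrier less the 3-fluorophenyl member's, changes from -1.1 kcal/mol to -1.5 kcal/mol, by 0.4 kcal/mol.

For the 333 pairs counted in this class, which 229 reactions make up, by size, the median move is 0.9 kcal/mol for a barrier and 0.3 kcal/mol for a gap, and eight gaps of ten move by 0.5 kcal/mol or less; the order that is called at M06-2X/def2-TZVP, in 231 pairs, stands at ωB97M-V/def2-TZVP in 212, is turned round in none and is too close to call in 19; this pair is one of those counted.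

Where a further pair of the class comes in, the gap at ωB97M-V/def2-TZVP is estimated as the gap at M06-2X/def2-TZVP, plus or minus 0.5 kcal/mol in eight cases of ten; a barrier by itself moves by 0.9 kcal/mol in the median, at least twice as far as a gap (0.3 kcal/mol); these numbers are on the change of level alone, not on how true either level is.

For this pair the gap's move is 0.4 kcal/mol: within the 0.5 kcal/mol of eight in ten; the pentafluorophenyl member has the lower barrier at M06-2X/def2-TZVP and at ωB97M-V/def2-TZVP alike: the order holds.

How often such an estimate holds was counted on some computed cases of the class; for further cases it may hold less often.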